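In `CC(=O)[NH:9][CH2:8][CH2:1]C>>CC(=O)[NH+:9]=[CH-:8].C[CH3:1]`, C1-H8 forms, C8-H8 breaks and C1-C8 breaks. This step is classed by the bonds that change in it: a carbon-hydrogen bond forms, a carbon-carbon bond breaks, a carbon-hydrogen bond breaks and a carbon-nitrogen single bond becomes a double bond; the other members are steps that start from one molecule, taken from two public data sets and computed anew, that share this pattern. The class takes in which changing bonds share an atom and leaves out all else in a structure; in size the members go up to 10 non-hydrogen atoms. Where do these atoms sit in the reactant? The reactant, `C[CH2:1][CH2:8][NH:9]C(C)=O`, is an acetamide with a straight propyl chain on nitrogen. N9 is the amide nitrogen, and it bears one hydrogen, the acetyl group and the chain. C8 is the methylene carbon of the chain attached to N9 by a single bond as drawn, and it bears two hydrogens, one of which is H8. C1 is the next methylene carbon along the chain, bonded to C8, and it bears two hydrogens and the terminal methyl group. What do you have at the end? You have two molecules. One is ethane, `C[CH3:1]`, in which C1 now bears three hydrogens, the former H8 among them, and the methyl group. The other is `[CH-:8]=[NH+:9]C(C)=O`: C8-N9 rises to a double bond, C8 bears one hydrogen and a formal negative charge, and N9 bears a formal positive charge. And at the saddle point? There C1, C8 and H8 form a ring of three atoms, and N9 lies outside it. B3LYP-D3(BJ)/def2-SVP for energies, geometries and harmonic frequencies alike, an ideal gas at 298.15 K and 1 atm; in this class one molecule passes through the saddle point, and barriers count from the minimum at the reactant end of the path. The Gibbs free energy of activation is the electronic barrier plus the changes in zero-point energy and thermal enthalpy, plus the entropy term, which is minus the temperature times the change in entropy. This step's barrier: 84.6 kcal/mol in electronic energy, 79.0 kcal/mol in free energy; the correction is -5.6 kcal/mol. A lone molecule gives up neither its translation nor much of its rotation on the way up, so the entropy term stays small: -0.5 kcal/mol. Over 89 counted steps of the class: a median correction of -5.5 kcal/mol, -6.4 kcal/mol to -4.3 kcal/mol for four in five; this step's correction lies inside that range. An estimate for a further step of the class: its electronic barrier with 5.5 kcal/mol taken off, give or take 1.2 kcal/mol; at least four counted steps in five bear that out. Tried on this step: 84.6 kcal/mol with 5.5 kcal/mol taken off comes to 79.1 kcal/mol; the calculation gives 79.0 kcal/mol: 0.1 kcal/mol off, inside the margin.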